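`c1c(F)c(Cl)cc(c1)Nc1c2c([n:6]cn1)n(-c1ccc(F)cc1)nc2C.[Br:3][CH2:9]c1ccc(cc1)F`

The bonds to be made and broken are N6-C9 and C9-Br3, in the reaction `c1c(F)c(Cl)cc(c1)Nc1c2c([n:6]cn1)n(-c1ccc(F)cc1)nc2C.[Br:3][CH2:9]c1ccc(cc1)F>>Fc1ccc([CH2:9][n+:6]2cnc(c3c2n(nc3C)-c2ccc(cc2)F)Nc2ccc(c(c2)Cl)F)cc1.[Br-:3]`. N6-C9 forms between the ring nitrogen N6 of the substrate and the methylene carbon C9 of the fluorobenzyl bromide, and C9-Br3 breaks, which leaves bromide as an anion and a formal positive charge on N6. What happens here is a substitution of halide by a pyridine-type nitrogen.

One saddle point stands between the two sides. How high is it, in which kind of energy, and counted from which zero?

For the energies below, gas-phase electronic energy is meant, measured from the isolated molecules, save where noted. The source of the geometries and energies is a neural network potential named OrbMol v2. On these terms this step has a barrier that comes to 28.5 kcal/mol in electronic energy above the separated molecules. The barrier rests on a single initial conformer.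

Electronic energy is one kind among others. What does free energy make of the same saddle point? In the treatment of low modes after Grimme, the entropy of each vibration lies between that of a harmonic oscillator and that of a free rotor, the softer vibrations closer to the rotor, while zero-point energy and enthalpy stay harmonic. With that treatment this step has a barrier that comes to 43.9 kcal/mol in free energy (low modes treated after Grimme, 1 atm and 298 K) above the isolated molecules. The barrier measured from the separate molecules grows by 15.4 kcal/mol once free energy replaces electronic energy.

And the zero? Two partners offer two of them, the molecules apart and the pair that they form. How far apart do these two lie? The electronic barrier is 12.9 kcal/mol higher from the complex of both partners than from the separate molecules. The step then carries a barrier that comes to 41.4 kcal/mol in electronic energy above the partners' complex. Its free-energy counterpart is a barrier that comes to 41.5 kcal/mol in free energy above the partners' complex. The potential aims to copy ωB97M-V with def2-TZVPD.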